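What path does the step `CC(=O)OC[C:3]1([C:2](C)=O)[CH:1]=[CH:6][CH:5]=[CH:4]1>>CC(=O)OC[C:3]1=[CH:4][CH:5]=[CH:6][C@H:1]1[C:2](C)=O` take, and how high is its barrier? The ring is five-membered. In the reactant, C3 is the saturated ring carbon. It carries two groups: the acetyl group, bonded through its carbonyl carbon C2, and the acetoxymethyl group. The ring neighbours of C3 are C1 and C4. C1 and C6 are joined by a double bond, and so are C4 and C5, while each of these four ring carbons bears one hydrogen. In the product, C2 is bonded to C1, which is now the saturated ring carbon, and the acetoxymethyl group stays on C3. So C2-C1 forms and C2-C3 breaks. In the ring, C3-C4 rises to a double bond and C6-C5 rises to a double bond; C1-C6 drops to a single bond and C5-C4 drops to a single bond.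

As drawn, from left to right, this step is a [1,5]-sigmatropic shift of an acyl group around a cyclopentadiene ring.

The forecaster reasoned that the carbonyl pi orbital of C2 would overlap with the ring system at the transition state, and that this overlap would make the shift easier than that of a plain alkyl group. The forecaster judged the height of the barrier from this easing. The step was expected to be mildly exothermic, so the transition state should lie near the middle of the path. The two bonds should change in concert, and the path should run in a single stage with no intermediate.

For the path itself, unless the sentence names something else, read every energy as electronic energy at B3LYP-D3(BJ)/def2-SVP in the gas phase and every barrier as measured from the minimum at the reactant end of the path. Also, by bond order is meant the Wiberg bond order in the IAO basis, by charge the IAO charge.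

The bonds to look at are C2-C1 and C2-C3. 1% into the stretch of the path in which the bonds change, the electronic energy at B3LYP-D3(BJ)/def2-SVP in the gas phase stands at 4.0 kcal/mol above the minimum at the reactant end of the path; C2-C1 is 2.26 Å long (bond order 0.07), C2-C3 is 1.60 Å long (0.84).

Where does the transition state lie? The transition state is reached at 50% of the stretch of the path in which the bonds change. The blind forecast that the transition state would be central holds: at the transition state the two forming and breaking bonds stand, on average, at 49% of their change in bond order; under 40% counts as early and over 60% as late, so it is central; the per cent of the stretch measures something else, the place on the way.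

How high does the transition state stand? The calculation gives a barrier that comes to 20.5 kcal/mol in electronic energy above the minimum at the reactant end of the path at ωB97M-V/def2-TZVP//B3LYP-D3(BJ)/def2-SVP in the gas phase. The path itself has a barrier that comes to 18.0 kcal/mol in electronic energy above the minimum at the reactant end of the path at B3LYP-D3(BJ)/def2-SVP in the gas phase. The blind forecast of 25.0 kcal/mol for the barrier in electronic energy above the minimum at the reactant end of the path at B3LYP-D3(BJ)/def2-SVP in the gas phase was 7.0 kcal/mol too high.

Now the sequence of the two bonds. The blind forecast that the two bonds would change together along the path is left without a verdict here. As for the shape of the energy profile, the forecast that the path would run in one stage holds: the path runs in one stage.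

Beyond the transition state, C2-C1 and C2-C3 come back into view. 98% into the stretch of the path in which the bonds change, the electronic energy at B3LYP-D3(BJ)/def2-SVP in the gas phase stands at 1.6 kcal/mol above the minimum at the reactant end of the path; C2-C1 is 1.58 Å long (bond order 0.86), C2-C3 is 2.28 Å long (0.07). From the point at 98% of that stretch the energy has 5.5 kcal/mol yet to fall to the minimum at the product end of the path. The step has a -3.9 kcal/mol reaction energy in electronic energy between the minima at the two ends of the path at B3LYP-D3(BJ)/def2-SVP in the gas phase.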